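`O=[C:9]=[CH2:5].CS[C:6]#[C:3]C`

Bonds to make: C5-C3 and C9-C6; no bond breaks outright, as drawn in `O=[C:9]=[CH2:5].CS[C:6]#[C:3]C>>CS[C:6]1=[C:3](C)[CH2:5][C:9]1=O`. As drawn, from left to right, this step is a [2+2] cycloaddition of a ketene with an alkyne to a cyclobutenone. The ketene `[CH2:5]=[C:9]=O` has no substituent: C5 is a methylene end bearing two hydrogens, double-bonded to C9, and C9 is the central carbon, double-bonded to oxygen as well. The alkyne `C[C:3]#[C:6]SC` is unsymmetrical: C6 carries a methylthio group through sulfur, C3 carries a methyl group, and a triple bond joins them. C5 attaches to C3, the methyl-bearing alkyne carbon, and C9 attaches to C6, the sulfur-bearing one. C5-C9 drops to a single bond, and the C6-C3 triple bond becomes a double bond. New in `CS[C:6]1=[C:3](C)[CH2:5][C:9]1=O` is a four-membered carbon ring of C5, C3, C6 and C9, with a ring carbonyl at C9, a ring methylene at C5, and the methylthio group on the alkene carbon next to that carbonyl. Geometries from B3LYP-D3(BJ)/def2-SVP; on them electronic energies in the gas phase, barriers from the separated molecules. Between M06-2X/def2-TZVP and ωB97M-V/def2-TZVP this step's barrier moves by -1.4 kcal/mol: from 27.4 kcal/mol to 26.0 kcal/mol. Over 73 steps of the class, computed alike, that change has a median of -0.7 kcal/mol; its middle eight tenths run from -1.5 kcal/mol to +0.1 kcal/mol: this step lies inside that span. The class's median move, -0.7 kcal/mol, is smaller than the allowance, so it is the allowance that counts; what carries over to a next step computed alike is the barrier at M06-2X/def2-TZVP plus the class's median, with an allowance of 0.8 kcal/mol, as an estimate of the barrier at ωB97M-V/def2-TZVP: in the class itself that held for eight of ten or more of the steps. With nothing added this step's barriers at M06-2X/def2-TZVP and at ωB97M-V/def2-TZVP lie 1.4 kcal/mol apart; with the median added the sum reads 26.7 kcal/mol and misses by 0.7 kcal/mol: within the allowance. This step belongs to the 73 steps counted.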